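The reactant `[CH2:3]=[CH:2][CH2:10][O:9][c:11]1[cH:1][cH:8][cH:5]c(C(C)=O)c1` is a benzene ring that carries two groups: an allyl ether and an acetyl group. The ether oxygen O9 sits on ring carbon C11, and the ring carbon next to it, C1, bears only a hydrogen. The acetyl group stands on a ring carbon two positions away from C11 on the other side, opposite C1 across the ring. In the allyl group, O9 is bonded to the methylene C10, C10 to the middle carbon C2, and C2 to the terminal methylene C3.

Which bonds must change to reach `[CH2:10]=[CH:2][CH2:3][C@@H:1]1[CH:8]=[CH:5]C(C(C)=O)=C[C:11]1=[O:9]`? C1-C3 forms and O9-C10 breaks. C11-O9 rises to a double bond, and so a ketone appears in the ring. Within the allyl unit the double bond moves over: C10-C2 rises to a double bond and C2-C3 drops to a single bond. C1 ends as a saturated carbon bearing the allyl group. Six atoms, C1, C11, O9, C10, C2 and C3, make up the ring at the transition state, whose shape is a boat, and the changes also reach C1-C8 and C8-C5 in the benzene ring.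

What would one expect from the structures alone? The forecaster reasoned that the ring must give up its cyclic conjugation, so the cost should exceed that of an ether without the arene. It thought the acetyl group would pull density from the ring and would add slightly to the cost. The forecaster expected the boat to cost further energy relative to a chair. On timing, the forecaster argued that the polar carbon-oxygen bond should stretch earlier, since the new carbon-carbon bond would have to reach a ring carbon still held in the arene. The forecaster judged that the transition state should be central. With one transition state and continuous bond changes, it expected a single stage.

Two conventions are needed to follow the path. On energies, unless something else is named, an energy here is an electronic energy at B3LYP-D3(BJ)/def2-SVP in the gas phase, and a barrier is counted from the minimum at the reactant end of the path. On bonding, the bond orders are of Wiberg's kind, in the IAO basis.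

Where do the two ends of the allyl chain stand near the start of the stretch? In the calculation, at 3% of the stretch of the path in which the bonds change the electronic energy at B3LYP-D3(BJ)/def2-SVP in the gas phase is 15.7 kcal/mol above the minimum at the reactant end of the path, with C1-C3 at 2.69 Å (bond order 0.03), O9-C10 at 1.53 Å (0.86).

The next thing to look at is the middle of the stretch, where both the ether bond and the gap between C1 and C3 can be inspected again. There, at 50% of that stretch the energy is 37.4 kcal/mol, with C1-C3 at 2.33 Å (bond order 0.27), O9-C10 at 2.15 Å (0.31).

Now the sequence of the two bonds. The blind forecast that O9-C10 would change before C1-C3 along the path holds: along the path C1-C3 lags behind O9-C10.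

Does anything interrupt the course of the bond changes? The forecast that the path would run in one stage holds: along the path the bonds change in one stage.

Where on the path is the top? The transition state lies at 56% of the stretch of the path in which the bonds change. As for its character, the blind forecast that the transition state would be central holds: judged by how far the bond changes have come, the transition state is central.

How high is the top? The path's own answer is a 37.8 kcal/mol barrier in electronic energy above the minimum at the reactant end of the path at B3LYP-D3(BJ)/def2-SVP in the gas phase. On the same geometries the second method yields a 44.7 kcal/mol barrier in electronic energy above the minimum at the reactant end of the path at ωB97M-V/def2-TZVP//B3LYP-D3(BJ)/def2-SVP in the gas phase. Concerning the height, the blind forecast of 36.0 kcal/mol for the barrier in electronic energy above the minimum at the reactant end of the path at B3LYP-D3(BJ)/def2-SVP in the gas phase was 1.8 kcal/mol too low, which counts as a hit.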